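`O(C)c1c(ccc(c1)/C=C/C(=O)c1cc(-n2nnc(c2)[C:9](=[CH2:3])C)ccc1)O.C[CH:6]C`

The bonds at stake are C3-C6 and C3-C9: `O(C)c1c(ccc(c1)/C=C/C(=O)c1cc(-n2nnc(c2)[C:9](=[CH2:3])C)ccc1)O.C[CH:6]C>>c1(-n2nnc([C:9]([CH2:3][CH:6](C)C)C)c2)cccc(c1)C(=O)/C=C/c1cc(OC)c(cc1)O`. C3-C6 forms between the methylene carbon C3 of the substrate and C6, the radical centre of the isopropyl radical. C3-C9 drops to a single bond, and nothing is drawn as broken. In the product C9 is the radical carbon, bonded to its methyl group, to C3 and to the five-membered ring with three nitrogen atoms. The drawing shows an attack of a carbon radical on the unsubstituted end of a vinyl arene.

How high is the barrier of this step? In which kind of energy is it quoted, and from which zero? Does the number change when either choice is changed?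

Throughout, gas-phase electronic energy is meant, measured from the separated molecules, if nothing else is said. Energies and structures are those of OrbMol v2 (a neural network potential). The saddle point for C3-C6 has a barrier that comes to 2.1 kcal/mol above the separated molecules, in electronic energy. The path started from one initial conformer.

Electronic energy is the bare kind, and the next kind to place here is free energy. The treatment of low modes after Grimme gives each vibration an entropy between that of a harmonic oscillator and that of a free rotor, closer to the rotor the softer the vibration, and it leaves zero-point energy and enthalpy harmonic. The barrier measured from the isolated molecules goes up by 14.2 kcal/mol when free energy (298 K, 1 atm, low modes after Grimme) replaces electronic energy. The same saddle point now carries a barrier that comes to 16.3 kcal/mol above the separated molecules, in free energy.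

From where is the barrier counted? Two partners offer two zeros: the separate molecules, and the minimum that the substrate and the isopropyl radical form as a pair. How far apart do those two zeros lie? The electronic barrier is 6.8 kcal/mol higher from the complex of the two partners than from the isolated molecules. The saddle point thereby has a barrier that comes to 8.9 kcal/mol above the two partners' complex, in electronic energy. Its companion in the other kind of energy is a barrier that comes to 10.2 kcal/mol above the two partners' complex, in free energy.

This step has a -25.8 kcal/mol reaction energy between the path's two minima (a count that starts at the reactant complex), in electronic energy. The potential was fitted to ωB97M-V with def2-TZVPD. A correction fitted to DFT on related steps raised the energy of the separated reactants by four tenths of a kcal/mol.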